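`[CH:7]#[N+:4][NH-:6].CCC[C:1]1=[CH:8]CCCC1>>CCC[C@:1]12CCCC[C@H:8]1[NH:6][N:4]=[CH:7]2`

`[CH:7]#[N+:4][NH-:6].CCOC(=O)[C:1]1=[CH:8]CCCC1>>CCOC(=O)[C@@:1]12CCCC[C@@H:8]1[NH:6][N:4]=[CH:7]2`

Read from left to right, both reactions drawn here are of one class: each is a 1,3-dipolar cycloaddition of a nitrile imine to an alkene.

The propyl member and the ethoxycarbonyl member share one dipole, a chain of three atoms: C7 carries one hydrogen and a triple bond to N4, N4 bears the formal positive charge, and N6 bears one hydrogen and the formal negative charge. The alkene in each reaction is a cyclohexene, a six-membered carbon ring with the double bond C1-C8 and four methylene units; C8 carries one hydrogen. Two bonds form, C7-C1 and N6-C8, and they join the ends of the dipole to the two alkene carbons. No bond breaks outright: C1-C8 drops to a single bond, and C7-N4 is a triple bond in the dipole and a double bond in the product. The one group that is changed stands on C1: a propyl chain in the propyl member, and in the ethoxycarbonyl member an ester group joined through its carbonyl carbon. C1 is itself a reacting atom, the alkene carbon that gains the bond to C7. Each product is a bicycle: a new five-membered ring of C1, C7, N4, N6 and C8, fused along C1-C8 to the six-membered ring. C1 and C8 are drawn as stereocentres, C1 bearing four carbon substituents and no hydrogen.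

A gap is called only where it is larger than 1.0 kcal/mol; the geometries come from B3LYP-D3(BJ)/def2-SVP for both levels; for either member a barrier is the height above the separated molecules; all barriers here are electronic energies in the gas phase.

At B3LYP-D3(BJ)/def2-SVP the calculation gives 7.8 kcal/mol for the propyl member and 4.2 kcal/mol for the ethoxycarbonyl member; the gap is 3.6 kcal/mol, and the lower barrier is the ethoxycarbonyl member's.

At ωB97M-V/def2-TZVP, the propyl member has a barrier of 11.6 kcal/mol and the ethoxycarbonyl member one of 7.7 kcal/mol; the gap is 3.9 kcal/mol, and the lower barrier is the ethoxycarbonyl member's.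

The change from B3LYP-D3(BJ)/def2-SVP to ωB97M-V/def2-TZVP moves the propyl member's barrier by +3.8 kcal/mol and the ethoxycarbonyl member's by +3.5 kcal/mol; with its sign, as the ethoxycarbonyl member's barrier less the propyl member's, the gap reads -3.6 kcal/mol and then -3.9 kcal/mol: a move of 0.3 kcal/mol.

Across 52 counted pairs of 65 reactions in this class, a barrier's move has a median size of 3.6 kcal/mol, a gap's move one of 0.2 kcal/mol, and eight of ten gaps move by no more than 0.4 kcal/mol; counted over the 33 pairs whose gap is called at B3LYP-D3(BJ)/def2-SVP: the same order at ωB97M-V/def2-TZVP in 32, the other order in none, too close to call in 1; the count holds this pair too.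

Turning to a further pair of the class, the gap at B3LYP-D3(BJ)/def2-SVP carries over to ωB97M-V/def2-TZVP as it is, within 0.4 kcal/mol in eight cases of ten; the barriers themselves move at least twice as far: 3.6 kcal/mol in the median against 0.2 kcal/mol; what is counted is how the change of level carries through a pair, not the error of either level.

This pair's own move of the gap, 0.3 kcal/mol, lies within the 0.4 kcal/mol of eight in ten; the pair's order holds: the ethoxycarbonyl member has the lower barrier at B3LYP-D3(BJ)/def2-SVP and at ωB97M-V/def2-TZVP.

How often such an estimate holds was counted on some computed cases of the class; for further cases it may hold less often.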